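`COC/[CH:2]=[S+:8]/[O-:6].FC(F)(F)[C:9]#[C:5]C(F)(F)F`

I start with the ring of five reacting atoms: C2, S8, O6, C5 and C9. I write the step down as drawn: `COC/[CH:2]=[S+:8]/[O-:6].FC(F)(F)[C:9]#[C:5]C(F)(F)F>>COC[C@H:2]1[S:8][O:6][C:5](C(F)(F)F)=[C:9]1C(F)(F)F`. As drawn, from left to right, this step is a 1,3-dipolar cycloaddition of a sulfine (a thiocarbonyl oxide) to an alkyne.

I read the sulfine side. C2 carries one hydrogen and a chain that ends in a methoxy group. C2 is double-bonded to S8. S8 has a formal plus charge. O6 sits on S8 and has a formal minus charge. Now the alkyne side. C9 and C5 are joined by a triple bond. Each of them bears a trifluoromethyl group.

Now the product, `COC[C@H:2]1[S:8][O:6][C:5](C(F)(F)F)=[C:9]1C(F)(F)F`. I go round its ring: C2, S8, O6, C5, C9, and back to C2. C2 keeps its hydrogen and its chain. C5 and C9 keep their trifluoromethyl groups. S8 and O6 carry no formal charge there.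

So I can list the changes. Two bonds form: C2-C9 and O6-C5. C2-S8 drops to a single bond. C9-C5 is triple on the left and double on the right. S8-O6 is drawn single on both sides. That is all the drawing gives me, and I commit to it.

Next I need my terms. Energies are given in electronic energy at B3LYP-D3(BJ)/def2-SVP in the gas phase, unless something else is named, and a barrier is counted from the complex of the two partners. The bond orders are of Wiberg's kind, in the IAO basis and the charges are IAO charges.

I walk the path from the reactant end. How do C2-C9 and O6-C5 stand at a point on the climb? In the calculation, 26% into the stretch of the path in which the bonds change, the electronic energy at B3LYP-D3(BJ)/def2-SVP in the gas phase stands at 8.4 kcal/mol above the complex of the two partners; C2-C9 is 2.59 Å long (bond order 0.12), O6-C5 is 2.20 Å long (0.18).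

Where does the transition state lie? In the calculation, the transition state lies at 42% of the stretch of the path in which the bonds change. Judged by how far the bond changes have come, the transition state is early.

How high is that saddle point? The calculation gives a 9.9 kcal/mol barrier in electronic energy above the complex of the two partners at B3LYP-D3(BJ)/def2-SVP in the gas phase. Beside it stands a 16.4 kcal/mol barrier in electronic energy above the complex of the two partners at ωB97M-V/def2-TZVP//B3LYP-D3(BJ)/def2-SVP in the gas phase.

Do the bonds change in a single sweep or in separate stages? Along the path the bonds change in one stage.

And how do the two new bonds compare at the saddle point? O6-C5 and C2-C9 are about equally far along at the transition state.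

At what place on the stretch does each new bond reach its midway mark? C2-C9 is half changed at 58% of the stretch of the path in which the bonds change, and O6-C5 is half changed at 55% of that stretch.

I go back to the saddle point and step past it, with my eye on C2-C9 and O6-C5. The calculation has it that 50% into the stretch of the path in which the bonds change, the electronic energy at B3LYP-D3(BJ)/def2-SVP in the gas phase stands at 9.0 kcal/mol above the complex of the two partners; C2-C9 is 2.30 Å long (bond order 0.37), O6-C5 is 1.88 Å long (0.48).

At 50% of that stretch the path is not yet at its end: the energy there lies 73.6 kcal/mol above the minimum at the product end of the path. I close on a reaction energy in electronic energy between the minima at the two ends of the path at B3LYP-D3(BJ)/def2-SVP in the gas phase that comes to -64.6 kcal/mol. The def2-SVP basis is too small for the bonds of oxidised sulfur. With the geometries unchanged, a better level, ωB97M-V/def2-TZVP, gives this step a reaction energy of -55.5 kcal/mol.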